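The question asks first which bonds form and which break, and the step itself supplies the answer: `[Cu:4]<-1([B:2]2OCCO2)(<-[CH:1](=[CH2:3]1)CNc1nc(c(C(c2ccc([N+](=O)[O-])cc2)=O)s1)N)<-[C:5]1N(C=CN1C(C)C)C(C)C>>[Cu:4](<-[C:5]1N(C(C)C)C=CN1C(C)C)[C@@H:1](CNc1sc(c(N)n1)C(=O)c1ccc(cc1)[N+]([O-])=O)[CH2:3][B:2]1OCCO1`. As drawn, C3-B2 forms while Cu4-B2 and Cu4-C3 break. The drawing shows an insertion of an alkene into a copper-boron bond that leaves copper on the inner carbon.

Arrows in the drawing mark atoms through which ligands lend electrons to the metal, and arrows from neighbouring carbons stand together for one side-on hold. Here that side-on hold is the alkene C1-C3 on Cu4. The ligands of Cu4 at the start include a diisopropyl imidazolylidene carbene and a boryl group. The carbene carbon is C5, and B2 sits in a dioxaborolane ring. C3 is the terminal methylene of the alkene, while C1 carries a side chain ending in an aminothiazole with a nitrobenzoyl group. In the end structure, Cu4 holds C5 and C1, C3 links C1 to the dioxaborolane ring through B2, and C1 is drawn as a stereocentre. The alkene has become an alkyl group on copper, with C1-C3 drawn as a single bond.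

Both energies and geometries were obtained with OrbMol v2, which is a neural network potential; OrbMol v2 aims to copy ωB97M-V/def2-TZVPD, and a small network trained at that level on like steps corrected geometries and energies alike. All three points were treated as singlets.

The drawing leaves several matters open. Which way round does the alkene add? The drawing set the direction of addition, the calculation did not find it, and the direction that puts Cu4 on C3 is not covered here. How far does Cu4-B2 stretch by the top, and does C3 let go of Cu4 early or late? How much of the alkene survives at the transition state? Do the bonds from Cu4 to C1 and to the carbene respond? How far has the new bond to boron come, and what does the whole passage cost and release?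

The boron comes first. At the outset Cu4-B2 is 2.03 Å, at the top 2.08 Å. Cu4-C3 is 2.02 Å at the top, against 2.00 Å at the outset and 2.95 Å at the finish. Next comes the alkene itself. C1-C3 moves from 1.39 Å at the outset to 1.48 Å at the top and to 1.55 Å at the finish. The copper keeps C1 throughout. Cu4-C1 runs from 2.06 Å at the outset to 2.00 Å at the top and to 1.96 Å at the finish. The carbene stays on the metal as well. Cu4-C5 is 1.91 Å at the top, against 1.96 Å at the outset and 1.93 Å at the finish. At the finish C3-B2 stands at 1.55 Å. No length is given for C3-B2 in the transition structure, where the method is less certain.

The zero is the starting minimum, in gas-phase electronic energy. The step opens with a climb of 11.0 kcal/mol to the saddle point. The path started from one starting conformer. The end lies 26.8 kcal/mol below the start. The same profile carries a barrier that comes to 37.8 kcal/mol for the way back. No other reactive group of the molecule was tried. This answer ends with copper on C1 and boron on C3. The earlier and later steps of the cycle were left out.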